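Which new bond is the shorter at the transition state of this step? I write the reaction down: `S(=O)(N)(c1ccc(cc1C(F)(F)F)N(C[C:9]#[CH:3])Cc1cc2c(O)nc(C)nc2cc1)=O.C(c1ccc(F)cc1)[N:7]=[N+:2]=[N-:4]>>c1(ccc(cc1)C[n:7]1[n:2][n:4][cH:3][c:9]1CN(c1cc(C(F)(F)F)c(cc1)S(N)(=O)=O)Cc1cc2c(O)nc(nc2cc1)C)F`. Read left to right, the step is a cycloaddition of an azide to a terminal alkyne that gives the 1,5-triazole.

I read the drawing, one molecule at a time. In the substrate, C3 and C9 are joined by a triple bond. C3 carries the hydrogen. C9 carries a methylene group, and that methylene is bonded to a tertiary amine nitrogen. That nitrogen also bears a second methylene, attached to a fused bicyclic ring system, and an aryl ring with the sulfonamide and trifluoromethyl groups. Now the azide. N7 carries the fluorobenzyl methylene. N2 is the central nitrogen, drawn with a plus charge. N4 is the terminal nitrogen, drawn with a minus charge, and it has no substituent.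

Now the bonds. C3-N4 forms. C9-N7 forms. The product has a five-membered ring with three nitrogens. C9 and N7, the two atoms with carbon substituents, are neighbours in that ring. C3-C9, N7-N2 and N2-N4 are all ring bonds in the product.

I have three things to ask. How long are the new bonds at the transition state? How much of the old bonding remains there? Which partner gives electrons? The source of both geometries and energies is a neural network potential named OrbMol v2. The potential approximates ωB97M-V/def2-TZVPD. A small network trained on like steps at the potential's target DFT level corrected geometries and energies alike.

I take the lengths. C3-N4 at the saddle, 2.10 Å, is shorter than C9-N7, 2.15 Å. That answers my opening question. For comparison, the product has C3-N4 at 1.35 Å in the path's last minimum and C9-N7 at 1.35 Å at the path's product end.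

Now the bonding. Here GFN2-xTB supplied both the charges and the Wiberg bond orders. The saddle point has a bond order of 0.30 for C3-N4 at the saddle and a bond order of 0.25 for C9-N7. I turn to the bonds of the two reactants. The same structure shows a bond order of 2.57 for C3-C9 in the transition structure, a bond order of 1.47 for N7-N2 and a bond order of 2.06 for N2-N4.

Next, the electrons. The substrate has given up electron density at the saddle point, and the fluorobenzyl azide has taken up electron density at the saddle point.

One question remains: how high is the climb? For the energies, gas-phase electronic energy is meant, counted from the two partners' complex. The step faces an activation barrier of 25.2 kcal/mol. I close the balance of the step with a reaction energy that comes to -67.7 kcal/mol from start to end of the path. A single arrangement and conformer of the partners was followed, and a lower one is not ruled out.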